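`CC[S@@+:6]([CH2:4][CH3:5])[CH-:7]C(C)(C)C`

Which groups sit at the reacting atoms? C7 bears a tert-butyl group, one hydrogen and the formal negative charge, and it is bonded to S6. S6 bears the formal positive charge, an ethyl group made up of C4 and C5, and a further ethyl group. The reaction as drawn is `CC[S@@+:6]([CH2:4][CH3:5])[CH-:7]C(C)(C)C>>[CH2:5]=[CH2:4].CC[S:6][CH2:7]C(C)(C)C`. The step drawn here, read from left to right, is an alpha',beta elimination of a free sulfonium ylide over five centres, the ylide carbon taking the beta hydrogen, giving an alkene and a sulfide.

What does the ethyl group of C4 and C5 offer? C4 is its methylene carbon, bonded to S6. C5 is its methyl carbon, and H5 is one of the three hydrogens on C5.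

What stands on the product side? There are two molecules, both free of formal charge. One is ethene, `[CH2:5]=[CH2:4]`, made of C5 and C4. The other is the sulfide `CC[S:6][CH2:7]C(C)(C)C`, ethyl neopentyl sulfide, in which S6 is bonded to two carbons and C7 is a methylene carbon between S6 and the tert-butyl group.

Which bonds differ between the two sides? H5 passes from C5 to C7: H5-C7 is a new bond and H5-C5 is lost. C4-S6 breaks. C5-C4 rises to a double bond.

Electronic energies in the gas phase are used throughout; reaction energies are differences between the separate, relaxed molecules of the two sides; both levels are run on one set of geometries, from B3LYP-D3(BJ)/def2-SVP.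

From B3LYP-D3(BJ)/def2-SVP to B3LYP-D3(BJ)/def2-TZVP this step's reaction energy goes from -29.6 kcal/mol to -27.9 kcal/mol; that is a shift of +1.7 kcal/mol.

For this class (50 counted steps), shifts run from +0.7 kcal/mol to +2.6 kcal/mol in eight cases of ten, with a median of +2.0 kcal/mol; this step, one of those counted, lies inside that span.

On a further step of the class, the estimate of the reaction energy at B3LYP-D3(BJ)/def2-TZVP is the value at B3LYP-D3(BJ)/def2-SVP plus 2.0 kcal/mol, usually to within 1.3 kcal/mol (how far the span above reaches from its median); it is the shift's spread that the margin measures: how near either level comes to the true value is another matter.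

For this step the rule yields -29.6 kcal/mol plus 2.0 kcal/mol, that is -27.6 kcal/mol, where B3LYP-D3(BJ)/def2-TZVP gives -27.9 kcal/mol, 0.3 kcal/mol away, inside the margin.

How often such an estimate holds was counted on some computed cases of the class; for further cases it may hold less often.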